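The forecaster saw only the structures, the bonds that change, the level and the medium, and it saw no number of the calculation. The drawn reaction is `C(c1[c:5](ccnc1)[Cl:4])NC(=O)c1nc(c(c(c1)N)C#N)OCC.C[S-:2]>>c1(c(C#N)c(OCC)nc(C(=O)NCc2cncc[c:5]2[S:2]C)c1)N.[Cl-:4]`. In the substrate, Cl4 is bonded to C5 of a pyridine ring, and the negative charge of the methanethiolate stands on S2. A second pyridine ring carries the ethoxy, cyano and amino groups, and an amide with a methylene group links it to the ring that bears Cl4. C5-S2 forms and C5-Cl4 breaks. As drawn, the step is an attack of an anionic nucleophile at an aromatic carbon that carries a halogen.

The forecaster reasoned that the ring nitrogen could take up the negative charge during attack. It expected a single transition state, since a soft sulfur anion paired with a chloride leaving group should form no deep addition intermediate. The forecaster pictured C5-S2 forming as C5-Cl4 stretched. It argued that making a stabilized chloride ion should release energy, so the transition state should lean slightly early. C5-Cl4 would then be stretched beyond its normal value. C5-S2 should remain clearly longer than a finished aryl sulfide bond.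

For the barrier, the forecaster reasoned that a bare thiolate would bind strongly to the amide hydrogen. The amino group might offer a second site, and the anion might sit remote from C5. The forecaster thought the tethered amide could keep some of this binding at the saddle point. It judged that moving the anion onto the ring should still cost much of the stabilization. The forecaster concluded that the barrier would come mainly from that loss.

Structures and energies were taken from OrbMol v2, a neural network potential. Counting starts at the partners' complex, with gas-phase free energy (298 K, 1 atm, low modes after Grimme), except where stated. How high does the barrier lie? The calculation yields a barrier of 6.1 kcal/mol, and the blind forecast of 18.0 kcal/mol for the barrier came out 11.9 kcal/mol too high. The step carries a reaction energy of -38.0 kcal/mol between the minima at either end, the products staying together as one complex. One starting conformer lies behind the barrier.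

What does the saddle geometry look like? The charges and the Wiberg bond orders come from GFN2-xTB. The two changing bonds show C5-S2 with a bond order of 0.34 at the saddle point and C5-Cl4 with a bond order of 0.89. On the sulfur side, the computed lengths are C5-S2 at 1.78 Å at the end of the path and C5-S2 at 2.45 Å at the saddle. The forecast of 2.20 Å for C5-S2 turned out 0.25 Å too short. The bond to chlorine shows C5-Cl4 of length 1.73 Å at the start of the path and C5-Cl4 at 1.80 Å at the transition state. The guess of 2.02 Å for C5-Cl4 ended up 0.22 Å too long. The potential was trained to match ωB97M-V with def2-TZVPD. The energy of the saddle point was lowered by three tenths of a kcal/mol, a correction fitted to DFT on like steps.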